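Which atoms join when this aryl azide meets this small cyclic alkene, and what sits beside them?

Look at the groups beside the reacting atoms in the drawing: `Fc1ccc([N:1]=[N+:4]=[N-:5])cc1.C1[CH:3]=[CH:2]1>>Fc1ccc([N:1]2[N:4]=[N:5][C@@H:2]3C[C@H:3]23)cc1`. As drawn, from left to right, this step is a 1,3-dipolar cycloaddition of an azide to an alkene.

N1 carries the benzene ring, and a fluorine stands para to N1 on that ring. N4 is the middle nitrogen of the azide, with a formal positive charge. N5 is its end, with a formal negative charge and no substituent. In the alkene, C2 and C3 are the two doubly bonded carbons. Each carries one hydrogen, and both are joined to the same methylene carbon in a three-membered ring. The two new bonds are N1-C3 and N5-C2. C3-C2 drops to a single bond, and N1-N4 drops to a single bond. The product as drawn has no formal charges, and N1, N4, N5, C2 and C3 make up a five-membered ring that shares C2-C3 with the three-membered ring.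

Nothing was optimised in a solvent model: the gas-phase geometries are kept, and the energy in such a model is computed on them as they are; barriers are heights above the separated molecules; the barriers told here are electronic energies, all at B3LYP-D3(BJ)/def2-SVP. For this step the calculation gives a barrier of 8.9 kcal/mol in the gas phase and of 9.4 kcal/mol in a conductor-like polarizable continuum model of toluene, and the shift is +0.5 kcal/mol. Taking the 759 counted steps of the class together, this change of medium moves the barrier by +0.9 kcal/mol in the median; +0.4 kcal/mol to +1.6 kcal/mol covers eight of ten steps; this step belongs to those counted and lies within that span. When a further step of the class is taken up, its barrier in the gas phase plus 0.9 kcal/mol stands for the one in the conductor-like model of toluene; the margin that goes with the estimate is 0.7 kcal/mol, the span's greatest distance from the median; that margin is on the change of medium alone; more than half of the median shift is margin here (0.7 kcal/mol of 0.9 kcal/mol): the direction carries to a further step, the size much less so. For the step at hand, 8.9 kcal/mol plus 0.9 kcal/mol gives 9.8 kcal/mol; the barrier computed in the conductor-like model of toluene is 9.4 kcal/mol; the gap, 0.4 kcal/mol, lies inside the margin; the barrier in the gas phase, left as it is, lies 0.5 kcal/mol from the value computed in the conductor-like model of toluene.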